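`c1ccc(/[C:2]([CH:7]=[CH2:1])=[CH:6]/[CH:11]=[CH:10]\[CH3:9])cc1>>c1ccc([C:2](=[CH:7]/[CH3:1])/[CH:6]=[CH:11]\[CH:10]=[CH2:9])cc1`

`CC/[C:2]([CH:7]=[CH2:1])=[CH:6]/[CH:11]=[CH:10]\[CH3:9]>>CC[C:2](=[CH:7]/[CH3:1])/[CH:6]=[CH:11]\[CH:10]=[CH2:9]`

The pair shown is made of two reactions of a single class: each time, from left to right as drawn, a [1,7]-sigmatropic hydrogen shift.

The single change between the two structures: the group on C2, a phenyl ring in the phenyl member and an ethyl group in the ethyl member. Left-hand side, for both members: an open carbon chain running C1, C7, C2, C6, C11, C10, C9, with three double bonds in it. C1 is a methylene end, and C9 is a methyl end that carries H9. Right-hand side, for both members: the ends have swapped roles, with C1 now the methyl end carrying the former H9 and C9 the methylene end, and the chain again has three double bonds. Now the bonds. H9-C1 forms and H9-C9 breaks. C9-C10, C11-C6 and C2-C7 each rise to a double bond. C10-C11, C6-C2 and C7-C1 each drop to a single bond. The phenyl member's group is attached through a ring carbon, the ethyl member's through its methylene carbon. On each side of each reaction the group sits on C2, directly on an atom whose bonds change. It is next to C7 and C6, and further off from C1 and C9, the two atoms that trade H9.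

A reaction energy is, for both members, the difference between the reactant and the product, each at its lowest located minimum, left-hand side subtracted from right-hand side; reaction energies are ranked with their signs, the more negative being the lower, and not ranked at 1.0 kcal/mol or less apart; neither the kind of energy nor the medium changes: each number is an electronic reaction energy in the gas phase; the structures of reactants and products were optimised once, at B3LYP-D3(BJ)/def2-SVP, and both levels use them.

At B3LYP/def2-SVP the phenyl member shows a reaction energy of 2.7 kcal/mol, the ethyl member one of 3.5 kcal/mol: too close to call, the difference being 0.8 kcal/mol.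

For the reaction energy at B3LYP-D3(BJ)/def2-SVP the calculation returns 1.5 kcal/mol for the phenyl member and 2.6 kcal/mol for the ethyl member: a difference of 1.1 kcal/mol, and the phenyl member lies lower.

Run the ethyl member's reaction forwards and the phenyl member's backwards, on paper: the energy of that exchange is the ethyl member's reaction energy less the phenyl member's.

The step from B3LYP/def2-SVP to B3LYP-D3(BJ)/def2-SVP changes the reaction energy of the phenyl member by -1.2 kcal/mol and that of the ethyl member by -0.9 kcal/mol; the difference was +0.8 kcal/mol and becomes +1.1 kcal/mol: a change of 0.3 kcal/mol.

From 66 reactions of this class 164 pairs were formed and counted: signs aside, the median is 1.1 kcal/mol for a reaction energy's shift and 0.3 kcal/mol for a difference's change, and 0.7 kcal/mol bounds the change in eight pairs out of ten; ranking is possible at B3LYP/def2-SVP for 92 pairs: at B3LYP-D3(BJ)/def2-SVP the ranking comes out the same in 82, opposite in none, too close to call in 10; the pairs counted for the class include this pair.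

If a further pair from the class is to be judged, take the difference as it stands at B3LYP/def2-SVP and use that value at B3LYP-D3(BJ)/def2-SVP: eight pairs out of ten stay within 0.7 kcal/mol; in 82 of the 92 ranked pairs the lower member stays the same; single reaction energies are shifted at least twice as much, 1.1 kcal/mol against 0.3 kcal/mol in the median; the 0.7 kcal/mol reflects how the differences scatter, not how accurate either level is.

Held against that rule, this pair's difference changes by 0.3 kcal/mol, within the rule's 0.7 kcal/mol; and a ranking is possible at B3LYP-D3(BJ)/def2-SVP (the phenyl member lower) but not at B3LYP/def2-SVP.

How often such an estimate holds was counted on some computed cases of the class; for further cases it may hold less often.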